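In `C[C:6](=[O:4])[C:3]([N+](=O)[O-])=[C:1](C)[CH3:7]>>C/[C:6]([OH:4])=[C:3](\[N+](=O)[O-])[C:1](C)=[CH2:7]`, the bonds to be made and broken are H7-O4, which forms, and H7-C7, which breaks. The step drawn here, read from left to right, is a [1,5] sigmatropic shift of hydrogen from a methyl group, cis to the carbonyl group, to the oxygen of an enone or enal, giving a dienol. The reactant, `C[C:6](=[O:4])[C:3](=[C:1](C)[CH3:7])[N+](=O)[O-]`, is an enone that carries a nitro group. Its carbonyl carbon C6 bears a methyl group and the doubly bonded oxygen O4, and a single bond joins it to C3. C3 bears the nitro group and is doubly bonded to C1. C1 bears two methyl groups, and one of them is C7, the carbon that holds H7 as one of its three hydrogens. C1, C3 and C6 bear no hydrogen in the reactant, and neither does O4. The chain from C7 to O4 runs through C1, C3 and C6. Along it, C7-C1 rises to a double bond, C1-C3 drops to a single bond, C3-C6 rises to a double bond and C6-O4 drops to a single bond. In the dienol `[CH2:7]=[C:1](C)/[C:3](=[C:6](/C)[OH:4])[N+](=O)[O-]`, O4 bears the former H7 as a hydroxyl group on C6, and C7 is a methylene end with two hydrogens. Electronic energies in the gas phase, barriers from the reactant at its lowest located minimum; both levels on geometries from B3LYP-D3(BJ)/def2-SVP. This step's barrier reads 24.2 kcal/mol at B3LYP-D3(BJ)/def2-SVP and 28.6 kcal/mol at ωB97M-V/def2-TZVP, a move by +4.4 kcal/mol. In its class the 225 steps computed alike have a median move of +2.9 kcal/mol; eight of ten of those steps lie between +2.1 kcal/mol and +3.7 kcal/mol: this step lies over the upper end of that span. What carries over to a next step computed alike is the barrier at B3LYP-D3(BJ)/def2-SVP plus the class's median, with an allowance of 0.8 kcal/mol, as an estimate of the barrier at ωB97M-V/def2-TZVP: for eight of ten or more of the counted steps the allowance was enough. With no median added, this step's two barriers, 24.2 kcal/mol and 28.6 kcal/mol, are 4.4 kcal/mol apart; the median puts the sum at 27.1 kcal/mol, a distance of 1.5 kcal/mol: outside the allowance. This step is itself among the 225 steps counted.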